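The forecaster's first thought on seeing the two structures was which molecule would supply four atoms to a new ring and which would supply two. The step as drawn: `Br[C:6]([CH:4]=[CH2:8])=[CH2:2].N#Cc1ccc(C[CH:1]=[O:9])cc1>>N#Cc1ccc(C[C@H:1]2[CH2:8][CH:4]=[C:6](Br)[CH2:2][O:9]2)cc1`. As drawn, from left to right, this step is a hetero-Diels-Alder reaction of a diene with a heterodienophile. In the labels, partner A is `[CH2:8]=[CH:4][C:6](=[CH2:2])Br`, which bears C2, C4, C6 and C8, and partner B is `N#Cc1ccc(C[CH:1]=[O:9])cc1`, which bears C1 and O9.

Reading the drawing: C8-C1 forms and C2-O9 forms, so two new bonds close a six-membered ring of O9, C1, C8, C4, C6 and C2. C1-O9 drops to a single bond. C8-C4 and C6-C2 drop to single bonds, and C4-C6 gains double-bond character. Bromine stays on C6, and the cyanobenzyl group stays on C1. The transition state is endo, and its reacting atoms form a ring of six atoms.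

The forecaster reasoned that C1 would be the electrophilic end of the carbonyl. It reasoned, probably mistakenly, that C8 would be the more nucleophilic diene end, since C8 stood remote from the bromine; weak π donation from the bromine normally favours C2. On the forecaster's premise, the carbon-carbon contact should be the shorter one at the transition state. The forecaster thought, again probably mistakenly, that the bromine on C6 would make C2 the poorer nucleophile rather than the better one. It judged the oxygen a weak acceptor of a new bond from a diene carbon. The carbon-oxygen contact should then stay long at the transition state. The forecaster assumed that an unactivated aldehyde would be a poor dienophile and that the diene would not be strongly electron-rich. A barrier estimate would have to carry both of those handicaps. The forecaster pictured one bond well on its way and the other only starting. It also expected the ring product to be considerably more compact than the transition state. The forecaster concluded that the transition state would be early.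

Now the calculation. The saddle point has a single imaginary frequency of 558i cm-1, and along the path the bonds change in one stage. What do the new contacts look like there? On the carbon-carbon side, the optimised structure has C8-C1 at 2.04 Å at the transition state. The forecast of 2.05 Å for C8-C1 is 0.01 Å longer than the calculated value and counts as a hit. The finished ring has C8-C1 at 1.54 Å at the product end of the path. On the carbon-oxygen side, the saddle point has C2-O9 at 2.04 Å at the transition state. The forecast of 2.55 Å for C2-O9 is 0.51 Å longer than the calculated value. The finished ring has C2-O9 at 1.42 Å at the product end of the path. Both contacts take part in the motion across the saddle point: of the stretching of the two forming bonds in the imaginary mode, C8-C1 makes up 63%.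

Next come bond orders, and here by bond order is meant the Wiberg bond order in the IAO basis, by charge the IAO charge, at B3LYP-D3(BJ)/def2-SVP. The two new contacts show a C8-C1 bond order of 0.47 at the transition state and a C2-O9 bond order of 0.35. In the diene chain the calculation puts a C4-C6 bond order of 1.39, a C8-C4 bond order of 1.41 and a C6-C2 bond order of 1.46. The carbonyl link stands with a C1-O9 bond order of 1.44. How far along is that? C8-C1 has covered 48% of the way to its product bond order, and C2-O9 has covered 36% of the way to its product bond order. On average the two forming bonds stand at 42% of their change in bond order. The two new bonds have a synchronicity of 0.86 at the transition state. The blind forecast that the transition state would be early does not hold: this is a central transition state.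

Where does the charge go between the partners? Partner A has given up 0.20 e of charge at the transition state, and partner B has taken up 0.20 e of charge at the transition state. Atom by atom, compare C2 with a charge of -0.29 e at the reactant end of the path and C2 with a charge of -0.13 e at the transition state. At the other end of the new carbon-oxygen bond, compare O9 with a charge of -0.38 e at the reactant end of the path and O9 with a charge of -0.45 e at the transition state. Frontier orbitals come next, partner A to begin with. It has the HOMO of partner A at -6.8 eV at B3LYP-D3(BJ)/def2-SVP and the LUMO of partner A at -1.3 eV at B3LYP-D3(BJ)/def2-SVP. Partner B has the HOMO of partner B at -7.3 eV at B3LYP-D3(BJ)/def2-SVP and the LUMO of partner B at -1.7 eV at B3LYP-D3(BJ)/def2-SVP. The gap from the HOMO of partner B to the LUMO of partner A at B3LYP-D3(BJ)/def2-SVP, 6.0 eV, is larger than the gap from the HOMO of partner A to the LUMO of partner B at B3LYP-D3(BJ)/def2-SVP, 5.1 eV.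

What does all this cost? For the energies, unless something else is named, an energy here is an electronic energy at B3LYP-D3(BJ)/def2-TZVP on geometries from B3LYP-D3(BJ)/def2-SVP in the gas phase and a barrier is counted from the separated molecules. Between the two ends of the step lies a -23.2 kcal/mol reaction energy in electronic energy between the separate, relaxed molecules of the two sides at B3LYP-D3(BJ)/def2-TZVP//B3LYP-D3(BJ)/def2-SVP in the gas phase. The climb can be split into what each partner pays to distort and how the two distorted partners then interact. The 26.9 kcal/mol of electronic energy to distort partner A, the 14.8 kcal/mol of electronic energy to distort partner B and the electronic interaction energy of -24.7 kcal/mol between them add up to the barrier of 17.0 kcal/mol in electronic energy above the separated molecules at B3LYP-D3(BJ)/def2-SVP in the gas phase. For the step as a whole, the calculation gives a 21.4 kcal/mol barrier in electronic energy above the separated molecules at B3LYP-D3(BJ)/def2-TZVP//B3LYP-D3(BJ)/def2-SVP in the gas phase. The blind forecast of 26.0 kcal/mol for the barrier in electronic energy above the separated molecules at B3LYP-D3(BJ)/def2-TZVP//B3LYP-D3(BJ)/def2-SVP in the gas phase lies 4.6 kcal/mol over the calculated value. With the geometries unchanged, a better level, ωB97M-V/def2-TZVP, gives this step a barrier of 24.0 kcal/mol and a reaction energy of -30.4 kcal/mol.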